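`O=C(C(F)(F)F)/[CH:3]=[CH:5]/[CH2:2][S:8][C:9]#[N:7]`

The question is how high the barrier of this step stands and how that number shifts with the level of theory and the medium. In the reactant, C3 carries a carbonyl group that bears a trifluoromethyl group, and C3 is double-bonded to C5. C5 is joined to the methylene carbon C2, which carries S8, and S8 carries the cyano group C9 and N7. With labels, the step is `O=C(C(F)(F)F)/[CH:3]=[CH:5]/[CH2:2][S:8][C:9]#[N:7]>>O=C(C(F)(F)F)[C@H:3]([N:7]=[C:9]=[S:8])[CH:5]=[CH2:2]`.

Reading across the arrow, N7-C3 forms and S8-C2 breaks. C2-C5 rises to a double bond, C9-S8 rises to a double bond, C9-N7 drops from a triple to a double bond, and C5-C3 drops to a single bond. At the transition state the reacting atoms form a ring of six atoms, and the shape is s-cis: the non-reacting carbonyl group on C3 has its oxygen on the same side of its bond to C3 as the double bond C5-C3.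

The step drawn here, read from left to right, is a [3,3]-sigmatropic rearrangement of an allylic cyanate or thiocyanate to an isocyanate or isothiocyanate.

The forecaster reasoned that the electron-poor alkene would make C3 a poor partner for the incoming nitrogen. It reasoned that the s-cis arrangement would add dipolar repulsion with the thiocyanate, and that both effects would raise the barrier. The forecaster thought the isothiocyanate the more stable isomer. It expected the loss of enone conjugation at C3 to eat part of that gain, so it expected a step that still runs downhill.

Unless something else is named, barriers are counted from the reactant at its lowest located minimum and given in electronic energy, in the gas phase, at ωB97M-V/def2-TZVP//B3LYP-D3(BJ)/def2-SVP.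

The calculation places the saddle point at a 30.0 kcal/mol barrier at ωB97M-V/def2-TZVP//B3LYP-D3(BJ)/def2-SVP in the gas phase, in electronic energy, above the reactant at its lowest located minimum. Concerning the climb, the blind forecast of 28.0 kcal/mol for the barrier in electronic energy above the reactant at its lowest located minimum at ωB97M-V/def2-TZVP//B3LYP-D3(BJ)/def2-SVP in the gas phase lies 2.0 kcal/mol under the calculated value and counts as a hit.

The same saddle point can be quoted at other levels. Level after level on the same structures (the saddle point and the minima on both sides, from B3LYP-D3(BJ)/def2-SVP), the barrier in electronic energy above the reactant at its lowest located minimum in the gas phase reads 20.3 kcal/mol at B3LYP-D3(BJ)/def2-SVP, 22.5 kcal/mol at B3LYP/6-31G(d), 20.2 kcal/mol at B3LYP-D3(BJ)/6-31G(d), 23.7 kcal/mol at PBE0-D3(BJ)/def2-SVP and 30.0 kcal/mol at ωB97M-V/def2-TZVP. Taking the level of the geometry as the reference, in electronic energy in the gas phase, the change from B3LYP-D3(BJ)/def2-SVP to B3LYP/6-31G(d)//B3LYP-D3(BJ)/def2-SVP raises the barrier, counted from the reactant at its lowest located minimum, by 2.2 kcal/mol. The second comparison concerns another level: in electronic energy in the gas phase, the change from B3LYP-D3(BJ)/def2-SVP to B3LYP-D3(BJ)/6-31G(d)//B3LYP-D3(BJ)/def2-SVP moves the barrier, counted from the reactant at its lowest located minimum, by 0.1 kcal/mol: the two values count as about the same. A third comparison completes the series: in electronic energy in the gas phase, the change from B3LYP-D3(BJ)/def2-SVP to PBE0-D3(BJ)/def2-SVP//B3LYP-D3(BJ)/def2-SVP raises the barrier, counted from the reactant at its lowest located minimum, by 3.4 kcal/mol.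

Four continuum treatments come last. In the first pair, the barrier, counted from the reactant at its lowest located minimum, rises by 2.6 kcal/mol on the way from the gas phase into a conductor-like polarizable continuum model of acetonitrile, at B3LYP-D3(BJ)/def2-SVP, in electronic energy, while the barrier, counted from the reactant at its lowest located minimum, rises by 1.5 kcal/mol on the way from the gas phase into the SMD (solvation model based on density) continuum model of acetonitrile, at B3LYP-D3(BJ)/def2-SVP, in electronic energy. In the second pair, the barrier, counted from the reactant at its lowest located minimum, rises by 1.4 kcal/mol on the way from the gas phase into a conductor-like polarizable continuum model of toluene, at B3LYP-D3(BJ)/def2-SVP, in electronic energy, while the barrier, counted from the reactant at its lowest located minimum, moves by 0.4 kcal/mol on the way from the gas phase into the SMD (solvation model based on density) continuum model of toluene, at B3LYP-D3(BJ)/def2-SVP, in electronic energy: the two values count as about the same.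

The path ends with a -3.8 kcal/mol reaction energy at B3LYP-D3(BJ)/def2-SVP in the gas phase, in electronic energy, between the minima at the two ends of the path. It also shows a 3.4 kcal/mol reaction energy at ωB97M-V/def2-TZVP//B3LYP-D3(BJ)/def2-SVP in the gas phase, in electronic energy, between the minima at the two ends of the path. The step comes to a 1.7 kcal/mol reaction energy at ωB97M-V/def2-TZVP//B3LYP-D3(BJ)/def2-SVP in the gas phase, in electronic energy, between the reactant and the product, each at its lowest located minimum. The blind forecast of -6.0 kcal/mol for the reaction energy in electronic energy between the reactant and the product, each at its lowest located minimum at ωB97M-V/def2-TZVP//B3LYP-D3(BJ)/def2-SVP in the gas phase lies 7.7 kcal/mol under the calculated value. At this level, the guess that the step runs downhill does not hold.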